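Let us put both drawings on the board and go slowly. We start from the same two molecules on either path, `Cc1ccc([N:2]=[N+:1]=[N-:7])cc1` and `COC(=O)C[C:5]#[CH:6]`, and what differs is which end of one meets which end of the other. On the azide, N2 carries the aryl ring, N1 stands in the middle and N7 is the terminal nitrogen. On the alkyne, C5 carries the methylene of the ester arm and C6 carries the hydrogen.

One pairing gives this: `Cc1ccc([N:2]=[N+:1]=[N-:7])cc1.COC(=O)C[C:5]#[CH:6]>>COC(=O)C[c:5]1[n:2](-c2ccc(C)cc2)[n:1][n:7][cH:6]1`. Here N2-C5 and N7-C6 are the new bonds, and the substituted carbon meets the substituted nitrogen. The other pairing swaps the carbons: `Cc1ccc([N:2]=[N+:1]=[N-:7])cc1.COC(=O)C[C:5]#[CH:6]>>COC(=O)C[c:5]1[n:7][n:1][n:2](-c2ccc(C)cc2)[cH:6]1`. Here N2-C6 and N7-C5 are the new bonds, and the substituted carbon meets the terminal nitrogen. Each product is a triazole, a five-membered ring with three adjacent nitrogens. In the product of the first pairing, the nitrogen with the aryl ring stands next to the carbon with the ester arm; in the product of the second, it stands next to the carbon with the hydrogen.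

That leaves us with open questions. Are the two new bonds equally long at each transition state, or does one stand apart? How high is each barrier? And what differs between the two transition states, atom by atom?

Throughout, the charges are IAO charges and the bond orders are of Wiberg's kind, in the IAO basis, at B3LYP-D3(BJ)/def2-SVP.

Start with the pairing of N2 with C5 and of N7 with C6. In the optimised structure, N7-C6 at the transition state of the substituted carbon at substituted nitrogen path, 2.08 Å, is shorter than N2-C5, 2.28 Å. Now we turn to the swapped pairing, N2 with C6 and N7 with C5. Here N2-C6 at the transition state of the substituted carbon at terminal nitrogen path, 2.20 Å, and N7-C5, 2.18 Å, are about the same, and N7-C5 and N2-C6 are about equally far along at the transition state of the substituted carbon at terminal nitrogen path. Where does each transition state sit along its path? The transition state is early in both paths.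

Now for the heights. Energies are given in electronic energy at ωB97M-V/def2-TZVP//B3LYP-D3(BJ)/def2-SVP in the gas phase and a barrier is counted from the separated molecules, unless something else is named. Taking the two paths in the order we drew them, from the substituted carbon at substituted nitrogen path to the substituted carbon at terminal nitrogen path the barrier in electronic energy above the separated molecules at ωB97M-V/def2-TZVP//B3LYP-D3(BJ)/def2-SVP in the gas phase goes up by 3.2 kcal/mol, from 16.7 kcal/mol to 19.9 kcal/mol. The substituted carbon at substituted nitrogen path is favoured over the substituted carbon at terminal nitrogen path, of the paths computed.

What differs between the two transition states? We begin at the nitrogen with the aryl ring, where the charge on N2 at the transition state of the substituted carbon at substituted nitrogen path, -0.20 e, is more negative than that at the transition state of the substituted carbon at terminal nitrogen path, -0.17 e. At the terminal nitrogen, the charge on N7 at the transition state of the substituted carbon at substituted nitrogen path, -0.14 e, and that at the transition state of the substituted carbon at terminal nitrogen path, -0.16 e, are about the same. The alkyne carbons come next. For these, the calculation has 0.00 e on C5 at the transition state of the substituted carbon at substituted nitrogen path beside -0.21 e on C6. The swapped pairing carries -0.04 e on C5 at the transition state of the substituted carbon at terminal nitrogen path beside -0.18 e on C6.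

And the product side of each drawing? The reaction energy in electronic energy between the separate, relaxed molecules of the two sides at ωB97M-V/def2-TZVP//B3LYP-D3(BJ)/def2-SVP in the gas phase on the substituted carbon at terminal nitrogen path, -75.1 kcal/mol, is lower than that on the substituted carbon at substituted nitrogen path, -73.4 kcal/mol.

A second pair of barriers belongs on the board: the barrier in electronic energy above the separated molecules at B3LYP-D3(BJ)/def2-SVP in the gas phase on the substituted carbon at substituted nitrogen path, 10.2 kcal/mol, is lower than that on the substituted carbon at terminal nitrogen path, 14.3 kcal/mol.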